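Notes to self on one step, drawn with its labels: `CC[C:8]#[N+:5][N-:3]C.FC(F)[C:4]#[CH:1]>>CC[c:8]1[n:5][n:3](C)[c:4](C(F)F)[cH:1]1`.

The forecaster reasoned that the highest occupied orbital of the left-hand molecule should sit mainly on its carbon end, and that C8 would be the nucleophilic end.

As drawn, from left to right, this step is a 1,3-dipolar cycloaddition of a nitrile imine to an alkyne.

Partner A is `CC[C:8]#[N+:5][N-:3]C`, which bears N3, N5 and C8, and partner B is `[CH:1]#[C:4]C(F)F`, which bears C1 and C4.

Reading the drawing: C8 carries the ethyl group, N3 the methyl group, C4 the difluoromethyl group, and C1 a hydrogen. On the left, N5 bears the formal plus and N3 the formal minus. C8-N5 and C1-C4 are drawn as triple bonds there. Two bonds form, C8-C1 and N3-C4. The product `CCc1cc(C(F)F)n(C)n1` contains a five-membered ring.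

Back to the forecast. The forecaster argued that the difluoromethyl group on C4 would pull density out of the triple bond. It reasoned that the terminal carbon C1 should then have the largest acceptor coefficient. The forecaster concluded that C8 reaching for C1 would be the main interaction. The forecaster guessed a distance for each bond at the transition state, and it expected N3-C4 to be clearly the longer one.

For the barrier, the forecaster pictured partner A as a reactive dipole with a small gap to an activated alkyne. It reasoned that the difluoromethyl group would lower the acceptor orbital of the alkyne, and that bending the linear triple bond should still cost something. The forecaster guessed one figure for the climb from the complex of the two partners. The forecaster inferred that a strongly exothermic ring closure should have an early transition state, with both forming bonds still long and the partners only mildly distorted.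

Now for what comes out. What follows is enthalpy at ωB97M-V/def2-TZVP on geometries from B3LYP-D3(BJ)/def2-SVP in the gas phase, with each barrier counted from the complex of the two partners, wherever nothing else is named.

The orbitals of the separate partners come up at once: the gap from the HOMO of partner A to the LUMO of partner B at B3LYP-D3(BJ)/def2-SVP, 5.6 eV, is smaller than the gap from the HOMO of partner B to the LUMO of partner A at B3LYP-D3(BJ)/def2-SVP, 8.2 eV.

Next, the shape of the path. The path has a single stage, and the saddle point on it has a single imaginary frequency of 295i cm-1. Between the two ends stands a -108.3 kcal/mol reaction energy between the minima at the two ends of the path, in enthalpy at ωB97M-V/def2-TZVP//B3LYP-D3(BJ)/def2-SVP in the gas phase.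

Does the medium move the climb? Going from the gas phase to the SMD (solvation model based on density) continuum model of acetonitrile at B3LYP-D3(BJ)/def2-SVP, in electronic energy, moves the barrier, counted from the complex of the two partners, by 0.1 kcal/mol: the two values count as about the same. For the other solvent, going from the gas phase to the SMD (solvation model based on density) continuum model of toluene at B3LYP-D3(BJ)/def2-SVP, in electronic energy, moves the barrier, counted from the complex of the two partners, by 0.4 kcal/mol: the two values count as about the same.

Now the height of the climb itself. Keeping the structures of the saddle point and of the minima on both sides as B3LYP-D3(BJ)/def2-SVP gave them, the barrier in enthalpy above the complex of the two partners in the gas phase is 5.2 kcal/mol at B3LYP-D3(BJ)/def2-SVP, 6.0 kcal/mol at B3LYP/6-31G(d), 6.0 kcal/mol at B3LYP-D3(BJ)/def2-TZVP, 8.4 kcal/mol at M06-2X/def2-TZVP and 7.1 kcal/mol at ωB97M-V/def2-TZVP. The blind forecast of 13.0 kcal/mol for the barrier in enthalpy above the complex of the two partners at ωB97M-V/def2-TZVP//B3LYP-D3(BJ)/def2-SVP in the gas phase came out 5.9 kcal/mol too high.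

On to the geometry. The finished ring gives the yardstick, with a C8-C1 distance of 1.42 Å at the product end of the path and an N3-C4 distance of 1.36 Å. At the saddle point the optimised structure has a C8-C1 distance of 2.34 Å at the transition state. The forecast of 2.20 Å for C8-C1 came out 0.14 Å too short, which counts as a hit. The other forming bond stands at an N3-C4 distance of 2.48 Å. The forecast of 2.60 Å for N3-C4 came out 0.12 Å too long, which counts as a hit.

Then the electrons. The charges are IAO charges and the bond orders are of Wiberg's kind, in the IAO basis, at B3LYP-D3(BJ)/def2-SVP. Partner A has given up 0.10 e of charge at the transition state, and partner B has taken up 0.10 e of charge at the transition state.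

The new bonds carry a bond order of 0.21 for C8-C1 at the transition state and a bond order of 0.16 for N3-C4. The two bonds drawn as triple on the left stand at a bond order of 2.10 for C8-N5 and a bond order of 2.66 for C1-C4. As for the motion across the saddle point, of the stretching of the two forming bonds in the imaginary mode, C8-C1 makes up 73%, and of the stretching of the two forming bonds in the imaginary mode, N3-C4 makes up 27%.

How far have the new bonds come? C8-C1 has covered 15% of the way to its product bond order at the transition state, and N3-C4 has covered 12% of the way to its product bond order. The two forming bonds have made 14% of their change in bond order on average. C8-C1 and N3-C4 are about equally far along at the transition state.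

One question remains, the look of the saddle point on the path. The blind forecast that the transition state would be early holds: the transition state is early.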